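`N=[C:3](N)[NH2:9].C/[CH:8]=[CH:6]\O`

Which of the bonds C6-C3, C8-N9, C3-N9 and C6-C8 are made, and which are broken? The reaction as drawn is `N=[C:3](N)[NH2:9].C/[CH:8]=[CH:6]\O>>[H]/N=[C:3](/N)[CH:6](O)[CH:8](C)[NH2:9]`.

In this step a carbon-carbon bond forms, a carbon-nitrogen bond forms, a carbon-nitrogen bond breaks and a carbon-carbon double bond becomes a single bond; the steps of its class, steps that start from two molecules, taken from a public data set and computed anew, all share this pattern of bonds between the same elements. The sorting looks at the changing bonds and at which of them share an atom, at nothing beyond in the molecules; the members hold up to 10 non-hydrogen atoms.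

What are the two molecules? One is guanidine: its central carbon C3 carries three nitrogens, namely a doubly bonded imine nitrogen, an amino group and the amino nitrogen N9. The other is an enol whose double bond joins C6 to C8. C6 carries the hydroxyl group and one hydrogen; C8 carries the methyl group and one hydrogen.

Which atoms change partners? C3-N9 breaks, and N9 moves over to the enol, where C8-N9 forms as a new bond. C6-C3 forms at the other alkene carbon, and C6-C8 drops to a single bond. At the saddle point, C3, N9, C8 and C6 form a ring of four atoms.

What does the product bear? It is an amidine whose carbon C3 bears C6 where N9 stood. C6 now has four neighbours: C3, C8, the hydroxyl group and a hydrogen. C8 has C6, the methyl group, a hydrogen and N9, now a primary amino group.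

The geometries come from B3LYP-D3(BJ)/def2-SVP; the barriers, electronic energies in the gas phase, count from the separated molecules. This step's barrier reads 70.8 kcal/mol at B3LYP/def2-SVP and 64.1 kcal/mol at B3LYP-D3(BJ)/def2-SVP, a move by -6.7 kcal/mol. Over 217 steps of the class, computed alike, that change has a median of -7.1 kcal/mol; its middle eight tenths run from -9.3 kcal/mol to -5.9 kcal/mol: this step lies inside that span. Take the barrier at B3LYP/def2-SVP of a next step computed alike and add the median of its class; the barrier at B3LYP-D3(BJ)/def2-SVP should lie within 2.2 kcal/mol of that: the sum lay that near in eight of ten or more of the steps counted. This step's own barriers, 70.8 kcal/mol at B3LYP/def2-SVP and 64.1 kcal/mol at B3LYP-D3(BJ)/def2-SVP, differ by 6.7 kcal/mol; once the median is added the distance is 0.4 kcal/mol (the sum: 63.7 kcal/mol): within the allowance. This step belongs to the 217 steps counted.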